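How far apart do two kinds of calculation put the barrier of this step, and what do I allow for on the next step of its class?

Let us start with the groups on the reacting atoms in the reaction as drawn, `C[n:5]1[n:3][n:2][c:4](-c2ccccc2-c2cccc(F)c2)[n:6]1>>C[N-:5][N+:6]#[C:4]c1ccccc1-c1cccc(F)c1.[N:3]#[N:2]`: a methyl group sits on N5, and an aryl group sits on C4. The step drawn here, read from left to right, is a loss of dinitrogen from a 2-substituted tetrazole to a nitrile imine. The aryl group on C4 is a phenyl ring that carries, ortho to C4, a second phenyl ring, and that second ring has a fluorine meta to the bond joining the two rings. The reactant, `C[n:5]1[n:3][n:2][c:4](-c2ccccc2-c2cccc(F)c2)[n:6]1`, has a five-membered ring of four nitrogens and one carbon, running N5, N3, N2, C4, N6 and back to N5. N2, N3 and N6 carry no substituent. Two ring bonds break, C4-N2 and N5-N3. Between them lie N2 and N3, which leave as dinitrogen, `[N:3]#[N:2]`, with N3-N2 drawn as a triple bond. The organic product, `C[N-:5][N+:6]#[C:4]c1ccccc1-c1cccc(F)c1`, is an open chain with no ring of the reacting atoms. In it, C4 bears the aryl group and a triple bond to N6, N6 bears a formal positive charge, and N5 bears the methyl group and a formal negative charge.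

Counted from the reactant at its lowest located minimum: electronic energies, gas phase, geometries from B3LYP-D3(BJ)/def2-SVP throughout. From M06-2X/def2-TZVP to ωB97M-V/def2-TZVP this step's barrier goes from 49.2 kcal/mol to 50.5 kcal/mol: by +1.3 kcal/mol. Eight of ten of the 274 steps of its class computed alike show a move between +0.6 kcal/mol and +1.8 kcal/mol, with a median of +1.1 kcal/mol: this step lies inside that span. Take what M06-2X/def2-TZVP gives for the barrier of a next step computed alike, add the class's median, and the result estimates the ωB97M-V/def2-TZVP barrier within an allowance of 0.7 kcal/mol: among the steps counted the allowance covered eight of ten or more. Before anything is added, this step's two barriers stand 1.3 kcal/mol apart; once the median is added the distance is 0.2 kcal/mol (the sum: 50.3 kcal/mol): within the allowance. This step is itself among the 274 steps counted.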